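`O[N:7]=[CH2:3].CN(C)[NH:1][CH3:9]`

The ring of atoms in which the bonds change has four atoms at the saddle point, C3, N1, C9 and N7, and they belong to this reaction: `O[N:7]=[CH2:3].CN(C)[NH:1][CH3:9]>>CN(C)[NH:1][CH2:3][N:7](O)[CH3:9]`. In this step two carbon-nitrogen bonds form, a carbon-nitrogen bond breaks and a carbon-nitrogen double bond becomes a single bond; the steps of its class, steps that start from two molecules, taken from a public data set and computed anew, all share this pattern of bonds between the same elements. The sorting looks at the changing bonds and at which of them share an atom, at nothing beyond in the molecules; the members hold up to 10 non-hydrogen atoms.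

One partner, `[CH2:3]=[N:7]O`, is the oxime of formaldehyde: the methylene carbon C3 carries two hydrogens and is double-bonded to N7, and N7 carries a hydroxyl group. The other partner, `[CH3:9][NH:1]N(C)C`, is a trimethylhydrazine: N1 carries one hydrogen and the methyl carbon C9, and its neighbouring nitrogen carries the two remaining methyl groups. C9 changes partner: the C9-N1 bond breaks and the C9-N7 bond forms. The C3-N1 bond forms in the same step, and C3-N7 drops to a single bond. The two molecules end up as one, `[CH3:9][N:7](O)[CH2:3][NH:1]N(C)C`. New in it is a methylene bridge, with C3 joining N1 and N7 by single bonds. N7 now bears the hydroxyl group, C3 and the methyl group of C9, and N1 bears its hydrogen, C3 and the dimethylated nitrogen.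

In this class two molecules meet at the saddle point; level, geometries and harmonic frequencies: B3LYP-D3(BJ)/def2-SVP, gas phase; both barriers count from the separated molecules. Zero-point energy is what a molecule's vibrations keep at absolute zero; a barrier takes in its change from starting point to saddle point. In electronic energy the barrier is 66.9 kcal/mol, with zero-point energy 67.2 kcal/mol: this step's correction comes to +0.3 kcal/mol. Counted over 102 of the class's steps, the correction has a median of +1.2 kcal/mol; the middle four fifths reach from +0.1 kcal/mol to +1.9 kcal/mol; the step told here lies inside that range. On a further step of the class add 1.2 kcal/mol to the electronic barrier and keep a margin of 1.1 kcal/mol: that held in at least four of five counted steps. This step's own sum, 68.1 kcal/mol, misses the computed 67.2 kcal/mol by 0.9 kcal/mol: inside the margin.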